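Bonds to make and break, labels as in `[CH3:5][OH:9].C/[N:8]=[CH:6]/CC1CCC1>>[CH2:5]=[O:9].C[NH:8][CH2:6]CC1CCC1`: H5-C6 and H9-N8 form, H5-C5 and O9-H9 break. The step drawn here, read from left to right, is an uncatalysed transfer of two hydrogens from an alcohol to an imine. The alcohol is methanol, `[CH3:5][OH:9]`, a single carbon C5 with three hydrogens, H5 among them, and a hydroxyl oxygen O9 that holds H9. The imine is `C/[N:8]=[CH:6]/CC1CCC1`, with its double bond between N8 and C6. N8 bears a methyl group; C6 bears one hydrogen and a methylene group, and that methylene links C6 to a cyclobutane ring of four carbons. C6-N8 drops to a single bond, and C5-O9 rises to a double bond. Methanol ends up as formaldehyde, `[CH2:5]=[O:9]`, with C5 bearing two hydrogens and O9 none. The imine ends up as the amine `C[NH:8][CH2:6]CC1CCC1`, with N8 bearing one hydrogen and C6 two. Each barrier stands above the separated molecules; no structure was relaxed in a solvent model: each such model acts on the gas-phase geometries as they are; the barriers told here are electronic energies, all at B3LYP-D3(BJ)/def2-SVP. In the gas phase this step's barrier is 18.9 kcal/mol; in a conductor-like polarizable continuum model of toluene it is 19.5 kcal/mol, and the shift is +0.6 kcal/mol. With 167 steps of this class counted, a median shift of +0.8 kcal/mol is found, and a span of +0.4 kcal/mol to +1.1 kcal/mol for eight of ten; this step belongs to those counted and lies within that span. If a further step of this class is in question, the class's rule gives that step's barrier in the conductor-like model of toluene as the one in the gas phase plus 0.8 kcal/mol, plus or minus 0.4 kcal/mol, the farthest that the span runs from its median; that margin is on the change of medium alone. Carried out on this step, the rule gives 18.9 kcal/mol plus 0.8 kcal/mol, that is 19.7 kcal/mol; the calculation in the conductor-like model of toluene gives 19.5 kcal/mol, and that leaves 0.2 kcal/mol, inside the margin; had nothing been added, 0.6 kcal/mol would lie between the two. This step's gas-phase barrier is better taken from ωB97M-V/def2-TZVP, which on the same geometries gives 29.6 kcal/mol.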